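`F[B-:7](F)([CH2:9][CH:6]=[CH2:5])[N+:1](Cc1ccccc1)=[CH2:8]`

Reacting atoms first, as drawn. Boron B7 bears two fluorines, the allyl group through its methylene carbon C9, and the nitrogen N1; N1 bears a benzyl group and, by a double bond, the methylene carbon C8. The reaction as drawn: `F[B-:7](F)([CH2:9][CH:6]=[CH2:5])[N+:1](Cc1ccccc1)=[CH2:8]>>F[B:7](F)[N:1](Cc1ccccc1)[CH2:8][CH2:5][CH:6]=[CH2:9]`. The step drawn here, read from left to right, is a transfer of the allyl group from boron to the imine carbon within the adduct of an allylborane with an imine, over a ring of six, giving an aminoborane.

Note the formal charges in the reactant `[CH2:5]=[CH:6][CH2:9][B-:7](F)(F)[N+:1](=[CH2:8])Cc1ccccc1`: minus on B7, plus on N1, on two neighbouring atoms of a molecule that is neutral overall. Along the allyl group, C9 is joined by a single bond to C6, and C6 by a double bond to C5, a methylene end with nothing on it beyond its two hydrogens. C8 has the same two hydrogens, and N1 is its one other neighbour. The changes, then: C5-C8 forms and C9-B7 breaks. C6-C9 rises to a double bond, C5-C6 drops to a single bond, and N1-C8 drops to a single bond. At the saddle point the reacting atoms C5, C6, C9, B7, N1 and C8 form a ring of six, a boat in the calculation. New in the product `[CH2:9]=[CH:6][CH2:5][CH2:8][N:1](Cc1ccccc1)[B:7](F)F` is a chain of four carbons on N1, running C8, C5, C6, C9 and ending in a methylene end, while B7 now bears the two fluorines and N1, with no formal charge on either atom.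

On geometries from B3LYP-D3(BJ)/def2-SVP throughout: electronic energies in the gas phase, with barriers from the reactant at its lowest located minimum. Between M06-2X/def2-TZVP and ωB97M-V/def2-TZVP this step's barrier moves by +0.9 kcal/mol: from 16.1 kcal/mol to 17.0 kcal/mol. In its class, 192 steps computed alike, the same change comes to +0.9 kcal/mol in the median and to between +0.5 kcal/mol and +1.2 kcal/mol in eight of ten: this step lies inside that span. On a next step computed alike the M06-2X/def2-TZVP barrier and the class's median together estimate the barrier that ωB97M-V/def2-TZVP would give, allowance 0.4 kcal/mol: it held in eight of ten or more of these steps. Left as they are, this step's two barriers are 0.9 kcal/mol apart; the sum with the median is 17.0 kcal/mol, 0.0 kcal/mol the distance left: within the allowance. The 192 steps counted include this step.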